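`[CH2:4]=[O+:9][O-:2].CC(=O)O[C:5]1=[CH:6]CCC1`

The job is two new bonds, C4-C5 and O2-C6, on this reaction: `[CH2:4]=[O+:9][O-:2].CC(=O)O[C:5]1=[CH:6]CCC1>>CC(=O)O[C@:5]12CCC[C@H:6]1[O:2][O:9][CH2:4]2`. As drawn, from left to right, this step is a 1,3-dipolar cycloaddition of a carbonyl oxide to an alkene. The group on the reacting carbon of the ring sits under the dipole's middle atom, and the ring that holds the reacting double bond points away from that atom.

On the left stand two molecules. One is a carbonyl oxide, a chain of three atoms: C4, a methylene end, is double-bonded to O9, which carries the formal positive charge and a single bond to O2, and O2 carries the formal negative charge. The other is a cyclopentene with an acetate group on its double bond: C5 and C6 are the alkene carbons, C5 carries the acetate oxygen, and C6 carries one hydrogen. On the right stands one uncharged molecule, with two rings of five atoms each that share one bond. One ring is all carbon; the other holds two neighbouring oxygens as a peroxide link. The new bond C4-C5 ties the methylene end to the acetate-bearing carbon, and the new bond O2-C6 ties the formerly negative oxygen to the ring carbon with the hydrogen. No bond breaks outright: C4-O9 drops to a single bond, and C5-C6 drops to a single bond. The product is drawn with a defined configuration at both C5 and C6.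

All energies are electronic energies in the gas phase; both levels are run on one set of geometries, from B3LYP-D3(BJ)/def2-SVP; each reaction energy is taken between the separate, relaxed molecules of the two sides. This step's reaction energy is -64.8 kcal/mol at B3LYP/def2-SVP and -71.3 kcal/mol at B3LYP-D3(BJ)/def2-SVP; that is a shift of -6.5 kcal/mol. In this class, with 241 steps counted, the same change of level shifts the reaction energy by -5.2 kcal/mol in the median, by -6.5 kcal/mol to -4.5 kcal/mol in eight of ten; not among those counted, this step lies at the lower end of that span. For a further step in this class, the class's rule gives its reaction energy at B3LYP-D3(BJ)/def2-SVP as the one at B3LYP/def2-SVP less 5.2 kcal/mol, give or take 1.3 kcal/mol, that span's farthest reach from its median; that margin is on the change of level alone. For this step the rule yields -64.8 kcal/mol less 5.2 kcal/mol, that is -70.0 kcal/mol; the value computed at B3LYP-D3(BJ)/def2-SVP is -71.3 kcal/mol; 1.3 kcal/mol apart, inside the margin.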